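Start with what you can read off the drawing: `c1ccc([N+:7](=[CH2:9])[O-:3])cc1.C/[CH:8]=[CH:1]\[N+](=O)[O-]>>C[C@H:8]1[O:3][N:7](c2ccccc2)[CH2:9][C@H:1]1[N+](=O)[O-]`. On the left, N7 carries a phenyl group, O3 and a methylene end, C9. In the other partner, C1 bears the nitro group and C8 bears a methyl group, and these two groups stand cis across the double bond. The step drawn here, read from left to right, is a 1,3-dipolar cycloaddition of a nitrone to an alkene. Which bonds must form? C9-C1 forms and O3-C8 forms, so a five-membered ring closes.

What would you guess from these structures alone? The forecaster reasoned that the nitro group should lower the acceptor orbital of the alkene. It reasoned that this polarity should ease the barrier against an unactivated alkene. The phenyl group on N7 should also help the transition state somewhat. The forecaster reasoned that two weak pi bonds should give way to two sigma bonds, and it expected that exchange to release energy.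

So how high is the saddle point? It has the endo shape, with the reacting atoms in a ring of five. What follows is electronic energy at ωB97M-V/def2-TZVP on geometries from B3LYP-D3(BJ)/def2-SVP in the gas phase, with each barrier counted from the separated molecules, wherever nothing else is named. The calculation finds a barrier that comes to 4.9 kcal/mol above the separated molecules, in electronic energy at ωB97M-V/def2-TZVP//B3LYP-D3(BJ)/def2-SVP in the gas phase. The blind forecast of 11.0 kcal/mol for the barrier in electronic energy above the separated molecules at ωB97M-V/def2-TZVP//B3LYP-D3(BJ)/def2-SVP in the gas phase came out 6.1 kcal/mol too high.

Now go beyond the bare electronic energy. Zero-point energy is the vibrational energy that a molecule keeps even at absolute zero. With that term, the step has a barrier that comes to 6.6 kcal/mol above the separated molecules, in electronic energy with zero-point energy at ωB97M-V/def2-TZVP//B3LYP-D3(BJ)/def2-SVP in the gas phase. Next comes a barrier that comes to 6.0 kcal/mol above the separated molecules, in enthalpy at ωB97M-V/def2-TZVP//B3LYP-D3(BJ)/def2-SVP in the gas phase. And free energy? The harmonic treatment brings a barrier that comes to 20.1 kcal/mol above the separated molecules, in free energy (harmonic, 1 atm) at ωB97M-V/def2-TZVP//B3LYP-D3(BJ)/def2-SVP in the gas phase. Swap in the low-mode treatment and you have a barrier that comes to 20.7 kcal/mol above the separated molecules, in free energy (low modes after Grimme, 1 atm) at ωB97M-V/def2-TZVP//B3LYP-D3(BJ)/def2-SVP in the gas phase. What about the standard state? The harmonic route arrives at a barrier that comes to 18.2 kcal/mol above the separated molecules, in free energy (harmonic, 1 M) at ωB97M-V/def2-TZVP//B3LYP-D3(BJ)/def2-SVP in the gas phase. The low-mode route arrives at a barrier that comes to 18.8 kcal/mol above the separated molecules, in free energy (low modes after Grimme, 1 M) at ωB97M-V/def2-TZVP//B3LYP-D3(BJ)/def2-SVP in the gas phase.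

Where does the step lead? The path shows a reaction energy of -30.1 kcal/mol between the minima at the two ends of the path, in electronic energy at ωB97M-V/def2-TZVP//B3LYP-D3(BJ)/def2-SVP in the gas phase. The geometry method gives a reaction energy of -24.5 kcal/mol between the minima at the two ends of the path, in electronic energy at B3LYP-D3(BJ)/def2-SVP in the gas phase. The two sides show a reaction energy of -39.3 kcal/mol between the separate, relaxed molecules of the two sides, in electronic energy at ωB97M-V/def2-TZVP//B3LYP-D3(BJ)/def2-SVP in the gas phase. The blind forecast of -36.0 kcal/mol for the reaction energy in electronic energy between the separate, relaxed molecules of the two sides at ωB97M-V/def2-TZVP//B3LYP-D3(BJ)/def2-SVP in the gas phase came out 3.3 kcal/mol too high.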